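The bonds to make and break sit in `C[C:1]1=[CH:13][CH:4]=[C:2](C(F)(F)F)[CH2:9][CH2:10]1.N#C/[CH:3]=[CH:6]/C#N>>C[c:1]1[cH:13][cH:4][c:2](C(F)(F)F)[cH:9][cH:10]1.N#C[CH2:3][CH2:6]C#N`: H9-C3 and H10-C6 form, H9-C9 and C10-H10 break. As drawn, from left to right, this step is a transfer of two hydrogens from a dihydroarene to an alkene, drawn as one step.

Read it like any scheme on a group-meeting slide. The ring on the left has six members, with a methyl group on C1 and a trifluoromethyl group on C2. C9 is bonded to C2, C10 is bonded to C1, and each of these two ring carbons carries a pair of hydrogens. H9 leaves C9 and H10 leaves C10. The partner has a cyano group on each of C3 and C6. It takes the former H9 on C3 and the former H10 on C6, so C3-C6 drops to a single bond.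

The saddle point and the minima on both sides were optimised at B3LYP-D3(BJ)/def2-SVP, and every other level here is a single point on those same structures. How high is the barrier to getting both hydrogens across? And how far apart do the levels put that one saddle point?

Unless something else is named, an energy here is an electronic energy at B3LYP-D3(BJ)/def2-SVP in the gas phase and a barrier is counted from the separated molecules. For the structures as optimised, the calculation has a 19.4 kcal/mol barrier at B3LYP-D3(BJ)/def2-SVP in the gas phase, in electronic energy, above the separated molecules. The first single point brings a 30.8 kcal/mol barrier at B3LYP/6-31G(d)//B3LYP-D3(BJ)/def2-SVP in the gas phase, in electronic energy, above the separated molecules. A change of basis set brings a 28.4 kcal/mol barrier at B3LYP/def2-SVP//B3LYP-D3(BJ)/def2-SVP in the gas phase, in electronic energy, above the separated molecules. The basis set of that first single point, now with the dispersion term, brings a 21.8 kcal/mol barrier at B3LYP-D3(BJ)/6-31G(d)//B3LYP-D3(BJ)/def2-SVP in the gas phase, in electronic energy, above the separated molecules. Another functional stands behind the last two numbers. Its first is a 23.7 kcal/mol barrier at ωB97X-D/def2-SVP//B3LYP-D3(BJ)/def2-SVP in the gas phase, in electronic energy, above the separated molecules. With a change of basis set, its second is a 27.6 kcal/mol barrier at ωB97X-D/def2-TZVP//B3LYP-D3(BJ)/def2-SVP in the gas phase, in electronic energy, above the separated molecules.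

What about the two ends of the step, products set against reactants? The optimised minima carry a reaction energy of -33.8 kcal/mol at B3LYP-D3(BJ)/def2-SVP in the gas phase, in electronic energy, between the separate, relaxed molecules of the two sides. The single points, in the same sequence, start with a reaction energy of -34.1 kcal/mol at B3LYP/6-31G(d)//B3LYP-D3(BJ)/def2-SVP in the gas phase, in electronic energy, between the separate, relaxed molecules of the two sides. Then comes a reaction energy of -34.0 kcal/mol at B3LYP/def2-SVP//B3LYP-D3(BJ)/def2-SVP in the gas phase, in electronic energy, between the separate, relaxed molecules of the two sides. The next entry is a reaction energy of -33.9 kcal/mol at B3LYP-D3(BJ)/6-31G(d)//B3LYP-D3(BJ)/def2-SVP in the gas phase, in electronic energy, between the separate, relaxed molecules of the two sides. The last two are a reaction energy of -35.3 kcal/mol at ωB97X-D/def2-SVP//B3LYP-D3(BJ)/def2-SVP in the gas phase, in electronic energy, between the separate, relaxed molecules of the two sides and a reaction energy of -35.4 kcal/mol at ωB97X-D/def2-TZVP//B3LYP-D3(BJ)/def2-SVP in the gas phase, in electronic energy, between the separate, relaxed molecules of the two sides.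

Back to the barrier, and how far each level stands from the number on the optimised structures. Set against B3LYP-D3(BJ)/def2-SVP, B3LYP/6-31G(d)//B3LYP-D3(BJ)/def2-SVP raises the barrier, counted from the separated molecules, by 11.4 kcal/mol; both barriers are in electronic energy in the gas phase. The dispersion term has a number of its own. At B3LYP-D3(BJ)/def2-SVP, in electronic energy, the D3(BJ) dispersion term lowers the barrier, counted from the separated molecules, by 9.0 kcal/mol. Now the level that pairs this term with the first basis set. Set against B3LYP-D3(BJ)/def2-SVP, B3LYP-D3(BJ)/6-31G(d)//B3LYP-D3(BJ)/def2-SVP raises the barrier, counted from the separated molecules, by 2.4 kcal/mol; both barriers are in electronic energy in the gas phase. That leaves the other functional, with its two basis sets. Set against B3LYP-D3(BJ)/def2-SVP, ωB97X-D/def2-SVP//B3LYP-D3(BJ)/def2-SVP raises the barrier, counted from the separated molecules, by 4.3 kcal/mol; both barriers are in electronic energy in the gas phase. Set against B3LYP-D3(BJ)/def2-SVP, ωB97X-D/def2-TZVP//B3LYP-D3(BJ)/def2-SVP raises the barrier, counted from the separated molecules, by 8.2 kcal/mol; both barriers are in electronic energy in the gas phase.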